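The forecaster had the structures, the bonds that change, the level, the medium and the question asked, and it saw no number of the calculation. Here is the step as it saw it: `C/[C:1](=[N:9]/[C:4]#N)[CH:8]=O>>C[C:1]#[N:9].N#[C:4][CH:8]=O`.

Reading the drawing: C1 carries the methyl group and the formyl carbon C8, and it is double-bonded to N9. N9 in turn carries the cyano carbon C4. C8-C4 forms. C1-C8 and N9-C4 break. C1-N9 is drawn double in the reactant and triple in the product. At the transition state the reacting atoms C1, N9, C4 and C8 form a ring of four atoms. So one molecule splits into two, and the formyl carbon ends up on the cyano carbon.

Now the reasoning from the structures alone. The forecaster reasoned that overlap in such a ring would be poor, which should make the climb hard. Against that, it reasoned that the cyano group should make C4 strongly electrophilic. The forecaster argued that the lone pair on N9 should be well placed to build the new triple bond to C1. It expected the two nitrile products to supply a strong pull. The barrier was therefore expected to stay short of the extreme values of unactivated shifts of this type.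

On geometry, the forecaster expected C8-C4 to be still long at the transition state, since the formyl carbon should be only beginning to pyramidalize toward C4. N9-C4 should be stretched substantially but not yet severed. The forecaster concluded that the transition state should be central, with the forming bond still long and the breaking bonds only partly stretched.

Now the calculation. Barriers are counted from the minimum at the reactant end of the path; unless something else is named they are given in electronic energy, in the gas phase, at M06-2X/def2-TZVP//B3LYP-D3(BJ)/def2-SVP. For this step it gives an 87.9 kcal/mol barrier in electronic energy above the minimum at the reactant end of the path at M06-2X/def2-TZVP//B3LYP-D3(BJ)/def2-SVP in the gas phase. The blind forecast of 40.0 kcal/mol for the barrier in electronic energy above the minimum at the reactant end of the path at M06-2X/def2-TZVP//B3LYP-D3(BJ)/def2-SVP in the gas phase was 47.9 kcal/mol too low. For the step as a whole there is a 2.7 kcal/mol reaction energy in electronic energy between the minima at the two ends of the path at M06-2X/def2-TZVP//B3LYP-D3(BJ)/def2-SVP in the gas phase. The strong pull that the forecaster expected from the two nitrile products does not appear in electronic energy at this level.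

On to the saddle point itself, which has a single imaginary frequency of 953i cm-1. Take the forming bond: the optimised structures have C8-C4 measuring 1.47 Å at the product end of the path and C8-C4 measuring 1.71 Å at the transition state. The forecast of 1.95 Å for C8-C4 was 0.24 Å too long. On the breaking side at the cyano carbon there is N9-C4 measuring 1.33 Å at the reactant end of the path, and then N9-C4 measuring 1.88 Å at the transition state. The forecast of 1.60 Å for N9-C4 was 0.28 Å too short. That leaves the bond at the formyl carbon, with C1-C8 measuring 1.51 Å at the reactant end of the path, and then C1-C8 measuring 1.63 Å at the transition state. Worth noting for later: C8-C4 at the transition state, 1.71 Å, is longer than C1-C8, 1.63 Å.

Next question: how far has each bond come at the saddle point? By bond order is meant the Wiberg bond order in the IAO basis, by charge the IAO charge, at B3LYP-D3(BJ)/def2-SVP. The structure there carries C8-C4 with a bond order of 0.65 at the transition state, C1-C8 with a bond order of 0.71 and N9-C4 with a bond order of 0.43. Beside these stands C1-N9 with a bond order of 2.04. Converted into progress, C8-C4 has covered 64% of the way to its product bond order, and N9-C4 has covered 65% of the way to its product bond order. For the third bond, C1-C8 has covered 28% of the way to its product bond order. As for the sequence, along the path C1-C8 lags behind C8-C4, and along the path N9-C4 and C8-C4 change together. One number for the whole set of changes is a synchronicity of 0.76 at the transition state. On average the three forming and breaking bonds stand at 52% of their change in bond order at the transition state. The blind forecast that the transition state would be central holds: this is a central transition state.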